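`n1n[nH]nc1-c1c(-c2ccc(Cn3[c:4]([C:2]#N)[c:7](-[n:5]4[c:1](cc[c:3]4[CH3:6])[CH3:9])[n:8]c3CCC)cc2)cccc1`

The groups flanking the bond N5-C7 come first in this case, a pyrrole ring joined to an imidazole ring: `n1n[nH]nc1-c1c(-c2ccc(Cn3[c:4]([C:2]#N)[c:7](-[n:5]4[c:1](cc[c:3]4[CH3:6])[CH3:9])[n:8]c3CCC)cc2)cccc1`

Next to the axis, C1 bears a methyl group, C3 bears a methyl group, N8 is bare and C4 bears a cyano group. What happens here is a biaryl-type turn through the plane. In the flat form C3 lines up with N8, and C1 with C4. The structures and energies were produced by the neural network potential OrbMol v2.

The forecaster reasoned from the drawing alone. The outer bonds of these rings splayed widely, the forecaster noted, so the contacts looked milder than in a pair of larger rings. A flat arrangement still forced the C1 methyl against the cyano carbon, which the forecaster took as the real cost, while the C3 methyl met only the lone pair of N8, where a hydrogen such as H6 could lean in with some electrostatic comfort. Conjugation between the electron-rich pyrrole and the electron-poor cyano-imidazole seemed too weak to hold the rings flat, so the forecaster placed the minimum strongly twisted, though short of perpendicular, as the two sides differed. At the flat transition state, bending the cyano group away, widening the angle at C7 and rotating the methyl groups all offered relief. That relief, with a small conjugation gain, led the forecaster to call the barrier moderate.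

Against that reasoning stand the computed geometries, taken along the whole turn. In the starting form the angle between the two ring planes is about 60°, at the top of the barrier 0°, in the final form about 60°. The forecast of 75° for the twist at the start was about 15° too wide. At the top of the barrier the torsion C3-N5-C7-C4 comes to 180°, and N5-C7 keeps the value 1.40 Å from start to end. The potential imitates ωB97M-V in def2-TZVPD. The geometry at the pivot carbon comes next. The angle N5-C7-C4 is 127° in the starting form, 133° at the top of the barrier and 128° in the final form. Attention then passes to the contacts that the forecast weighed. At the top of the barrier, where C3 meets N8, H6···N8 is down to 2.54 Å, and where C1 passes C4, H9···C2 closes to 2.50 Å at the top of the barrier. The energies follow.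

Gas-phase electronic energy is meant, counted from the starting form. The turn takes a climb of 7.5 kcal/mol to the saddle point. The barrier comes from a single initial conformer. For the barrier the guess came to 9.0 kcal/mol, 1.5 kcal/mol too high. End minus start comes to 0.1 kcal/mol, and the two count as level. One ring is symmetric about the axis in the drawing, so a turn in the opposite sense brings equivalent atoms together; it was not computed.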